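Groups beside the moving bond first, in this drawing: `[CH3:7][c:1]1[c:6]([cH:3]ccc1NC(=O)c1ccc(C(C)(C)C)cc1)-[c:8]1[c:4]2c(nc[cH:5]1)[nH]c(-c1ccc(C(=O)N3CCOCC3)cc1)[n:9]2`. Around C6-C8, C3 bears a hydrogen, C1 bears a methyl group, C5 bears a hydrogen and C4 belongs to a fused ring. The bond C6-C8 joins a benzene ring to the pyridine ring of a fused pyridine and imidazole system, and an amide nitrogen sits on the ring carbon beside C1. Further out, that amide leads to a tert-butyl benzoyl group, while a phenyl group on the imidazole carries a morpholine amide. The motion is a rotation around the bond that joins two aromatic rings, through the flat form. Going through the plane brings C1 past C5 and C3 past C4. The source of energies and coordinates is OrbMol v2, which is a neural network potential.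

The forecaster, working blind, began by reading C4 as a ring-fusion carbon with no substituent, with only N9 beyond it and its lone pair pointing outward. The methyl on C1 squeezing past the hydrogen on C5 was taken as the main clash, much like the planar passage of a singly ortho-methylated biphenyl. The neighbouring amide nitrogen buttressed that methyl and limited how far it could bend away, which added a little to the barrier. On the other edge, the imidazole ring splayed N9 away from the bond, so the contact with the hydrogen on C3 was judged mild and perhaps faintly attractive. Ring-angle opening and bond stretching were thought to relieve much of the strain, and conjugation regained in the flat form to offset a little more. All of this pointed the forecaster to a moderate barrier. At the start, the methyl was thought to hold the rings strongly twisted yet short of perpendicular, because some conjugation persisted.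

How do the rings actually turn? The angle between the two ring planes moves from about 50° through 8° at the top to about 65°. The guess for the twist at the start, 58°, lay about 8° too wide. At the top the torsion C1-C6-C8-C4 comes to 171°. What does the methyl edge look like up there? At the top, where C1 meets C5, H7···H5 is down to 1.87 Å. And the opposite edge? On the edge where C3 faces C4, the closest contact at the top is H3···N9 at 2.05 Å. What does the framework do on the way through? C6-C8 runs from 1.48 Å through 1.50 Å at the top to 1.49 Å. The angle C6-C8-C5 passes from 123° at the outset to 125° at the top and to 123° at the finish.

How tall is the hill? The zero is the starting minimum, with gas-phase electronic energy, save where noted. The path passes through a saddle point 9.2 kcal/mol above the start in electronic energy. One starting conformer stands behind the barrier. For the barrier in electronic energy the forecast stood at 7.5 kcal/mol, 1.7 kcal/mol too low. Where does the path end up? The step ends 1.9 kcal/mol above its start in electronic energy. The end point then carries a barrier of 7.3 kcal/mol in electronic energy for the way back. The thermal treatment gives a barrier of 11.1 kcal/mol in free energy at 298 K, low modes treated after Grimme, and in free energy at 298 K the end lies at 1.4 kcal/mol against the start. The potential mimics ωB97M-V with def2-TZVPD. Last line of these notes, on scope. A second flat form, C1 beside C4, was left out.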